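`Fc1ccc([C@H:1]2[CH:4]=[CH:3][S:7]2)cc1>>Fc1ccc(/[CH:1]=[CH:4]/[CH:3]=[S:7])cc1`

`COC(=O)c1ccc([C@@H:1]2[CH:4]=[CH:3][S:7]2)cc1>>COC(=O)c1ccc(/[CH:1]=[CH:4]/[CH:3]=[S:7])cc1`

The two reactions drawn here belong to one class: read from left to right, each is a four-electron ring opening of a 2H-thiete.

The single change between the two structures lies on the benzene ring: the 4-fluorophenyl member carries a fluorine atom at the para position, and the 4-(methoxycarbonyl)phenyl member carries a methyl ester group at that same position. Each reactant is a four-membered ring of three carbon atoms and one sulfur atom. In this ring, C1 bears the aryl group and one hydrogen and is bonded to S7 and C4; C4 is double-bonded to C3, and C3 is bonded to S7. The bond changes are the same in both reactions. S7-C1 breaks, and the ring opens. C4-C1 rises to a double bond, C3-C4 drops to a single bond, and S7-C3 rises to a double bond. The aryl group stands on C1, an atom of the bond that breaks. The changed group sits further off, on the ring carbon para to the one joined to C1, and it takes part in none of these bonds. Each product is an open-chain thioaldehyde, with the aryl group on C1 at one end of the chain and S7 at the other.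

Both members' barriers are counted from the reactant at its lowest located minimum; electronic energy and the level B3LYP-D3(BJ)/def2-SVP apply to every barrier here; one set of geometries, from the gas phase, serves both media; two barriers that lie 1.0 kcal/mol or less apart count as too close to call.

In the gas phase one finds a barrier of 14.0 kcal/mol for the 4-fluorophenyl member and of 15.2 kcal/mol for the 4-(methoxycarbonyl)phenyl member, a gap of 1.2 kcal/mol with the 4-fluorophenyl member as the lower.

The 4-fluorophenyl member comes to a barrier of 12.2 kcal/mol in a conductor-like polarizable continuum model of acetonitrile, the 4-(methoxycarbonyl)phenyl member to one of 14.0 kcal/mol; the 4-fluorophenyl member's is the lower by 1.8 kcal/mol.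

Going from the gas phase to the conductor-like model of acetonitrile, the barrier of the 4-fluorophenyl member moves by -1.8 kcal/mol, that of the 4-(methoxycarbonyl)phenyl member by -1.2 kcal/mol; the gap, the 4-(methoxycarbonyl)phenyl member's barrier less the 4-fluorophenyl member's, goes from +1.2 kcal/mol to +1.8 kcal/mol: a move of 0.6 kcal/mol.

Taking the counted pairs of the class together, 114 pairs of 91 reactions, a gap moves by 0.4 kcal/mol in the median where a barrier moves by 1.2 kcal/mol (sizes alone), and by 0.9 kcal/mol or less in eight pairs of ten; the order that is called in the gas phase, in 72 pairs, stands in the conductor-like model of acetonitrile in 67, is turned round in none and is too close to call in 5; this pair is one of those counted.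

When a further pair of the class is taken up, the gap in the gas phase stands for the gap in the conductor-like model of acetonitrile, give or take 0.9 kcal/mol in eight cases of ten; the barriers themselves move at least twice as far: 1.2 kcal/mol in the median against 0.4 kcal/mol; these numbers are on the change of medium alone, not on how true the continuum model is.

The gap of this pair moves by 0.6 kcal/mol, which lies within the 0.9 kcal/mol that covers eight cases of ten; the order of the two holds, with the 4-fluorophenyl member the lower in the gas phase as in the conductor-like model of acetonitrile.

How often such an estimate holds was counted on some computed cases of the class; for further cases it may hold less often.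

B3LYP-D3(BJ)/def2-SVP puts the gas-phase barriers too low: on the same geometries ωB97M-V/def2-TZVP gives 21.6 kcal/mol for the 4-fluorophenyl member and 22.9 kcal/mol for the 4-(methoxycarbonyl)phenyl member.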